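In `CO[C:7]([CH:1]=[CH2:2])=[CH2:8].CC/[CH:4]=[N:5]/C>>CC[C@H:4]1[CH2:2][CH:1]=[C:7](OC)[CH2:8][N:5]1C`, two bonds have to be made, C2-C4 and C8-N5. None of the drawn bonds breaks outright. In the same step, C2-C1 drops to a single bond, C7-C8 drops to a single bond, C4-N5 drops to a single bond, and C1-C7 rises to a double bond. C2 and C8 are the two methylene ends of the diene `[CH2:2]=[CH:1][C:7](=[CH2:8])OC`, and C4 and N5 are the two atoms of the carbon-nitrogen double bond in `CC/[CH:4]=[N:5]/C`. The methoxy group stands on C7, the ethyl group on C4 and the methyl group on N5, and the product `CC[C@H:4]1[CH2:2][CH:1]=[C:7](OC)[CH2:8][N:5]1C` holds a ring of six atoms: N5, C4, C2, C1, C7 and C8.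

The step drawn here, read from left to right, is a hetero-Diels-Alder reaction of a diene with a heterodienophile.

The calculation locates the saddle point of this step, and the minima on both sides, by optimisation at B3LYP-D3(BJ)/def2-SVP. At that saddle point the reacting atoms form a ring of six atoms, and its shape is endo, with the ethyl group as the reference group. How high does the saddle point lie? What reaction energy goes with it? And how far do these two numbers differ when other levels are applied to those structures as single points?

Energies are given in electronic energy at B3LYP-D3(BJ)/def2-SVP in the gas phase and a barrier is counted from the separated molecules, unless something else is named. The optimised saddle point stands at a barrier of 26.0 kcal/mol at B3LYP-D3(BJ)/def2-SVP in the gas phase, in electronic energy, above the separated molecules. The step as a whole carries a reaction energy of -32.2 kcal/mol at B3LYP-D3(BJ)/def2-SVP in the gas phase, in electronic energy, between the separate, relaxed molecules of the two sides.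

Three further levels come next, each a single point on those structures. The opening one is M06-2X/6-31G(d). The saddle point here stands at a barrier of 28.0 kcal/mol at M06-2X/6-31G(d)//B3LYP-D3(BJ)/def2-SVP in the gas phase, in electronic energy, above the separated molecules. For the whole step the calculation yields a reaction energy of -37.4 kcal/mol at M06-2X/6-31G(d)//B3LYP-D3(BJ)/def2-SVP in the gas phase, in electronic energy, between the separate, relaxed molecules of the two sides. Set against the geometry's own level, in electronic energy in the gas phase, the change from B3LYP-D3(BJ)/def2-SVP to M06-2X/6-31G(d)//B3LYP-D3(BJ)/def2-SVP raises the barrier, counted from the separated molecules, by 2.0 kcal/mol.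

Now PBE0-D3(BJ)/def2-SVP. This single point yields a barrier of 24.1 kcal/mol at PBE0-D3(BJ)/def2-SVP//B3LYP-D3(BJ)/def2-SVP in the gas phase, in electronic energy, above the separated molecules. The step then carries a reaction energy of -41.8 kcal/mol at PBE0-D3(BJ)/def2-SVP//B3LYP-D3(BJ)/def2-SVP in the gas phase, in electronic energy, between the separate, relaxed molecules of the two sides. Against the geometry's own level, in electronic energy in the gas phase, the change from B3LYP-D3(BJ)/def2-SVP to PBE0-D3(BJ)/def2-SVP//B3LYP-D3(BJ)/def2-SVP lowers the barrier, counted from the separated molecules, by 1.9 kcal/mol.

The remaining level is ωB97X-D/def2-SVP. Its single point yields a barrier of 29.8 kcal/mol at ωB97X-D/def2-SVP//B3LYP-D3(BJ)/def2-SVP in the gas phase, in electronic energy, above the separated molecules. The step here carries a reaction energy of -39.8 kcal/mol at ωB97X-D/def2-SVP//B3LYP-D3(BJ)/def2-SVP in the gas phase, in electronic energy, between the separate, relaxed molecules of the two sides. Against the geometry's own level, in electronic energy in the gas phase, the change from B3LYP-D3(BJ)/def2-SVP to ωB97X-D/def2-SVP//B3LYP-D3(BJ)/def2-SVP raises the barrier, counted from the separated molecules, by 3.8 kcal/mol.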